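`C[C:6]#[N+:2][CH2-:3].N#CC[CH:8]=[CH2:5]`

The one position that varies in this series is the group on C6, and four groups are tried there: methyl, phenyl, ethyl and hydrogen. The methyl member serves as the drawn example: `C[C:6]#[N+:2][CH2-:3].N#CC[CH:8]=[CH2:5]>>C[C:6]1=[N:2][CH2:3][CH2:5][C@@H:8]1CC#N`. Its two reactants are `[CH2-:3][N+:2]#[C:6]C` and the alkene `[CH2:5]=[CH:8]CC#N`. Two bonds form in every member, C6-C8 and C3-C5, and C8-C5 drops to a single bond. As drawn, N2 carries a positive formal charge and C3 a negative one; the product is drawn with neither. That product, `C[C:6]1=[N:2][CH2:3][CH2:5][C@@H:8]1CC#N`, holds a five-membered ring with one carbon-nitrogen double bond. C3 and C5 become neighbouring methylene carbons in it, and C8 carries the side chain with the cyano group. No bond to the cyano group forms or breaks as drawn.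

The alkene is the same throughout. What differs is the other reactant: `[CH2-:3][N+:2]#[C:6]c1ccccc1` in the phenyl member, `[CH2-:3][N+:2]#[C:6]CC` in the ethyl member and `[CH:6]#[N+:2][CH2-:3]` in the hydrogen member. The group stands directly on C6, one of the two carbons of this reactant that take up a new bond, with N2 between C6 and C3. In the methyl, ethyl and phenyl members a carbon atom of the group is bonded to C6, whereas in the hydrogen member C6 carries a hydrogen atom and no carbon group. Within the first set, methyl and ethyl are saturated chains, and phenyl places a benzene ring on C6.

Does a saturated chain on C6 give the same barrier as a benzene ring? Does the hydrogen atom stand apart from the three carbon groups? What follows is electronic energy at ωB97M-V/def2-TZVP on geometries from B3LYP-D3(BJ)/def2-SVP in the gas phase, with each barrier counted from the separated molecules, wherever nothing else is named. For the four groups on C6, in rising order of the barrier in electronic energy above the separated molecules at ωB97M-V/def2-TZVP//B3LYP-D3(BJ)/def2-SVP in the gas phase: the ethyl member, 3.1 kcal/mol, and the methyl member, 3.2 kcal/mol, and the phenyl member, 3.3 kcal/mol, about the same; the hydrogen member, 5.0 kcal/mol. The series spans a range of 1.9 kcal/mol between the lowest and the highest value of the barrier in electronic energy above the separated molecules at ωB97M-V/def2-TZVP//B3LYP-D3(BJ)/def2-SVP in the gas phase in the series.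

Does the reaction energy also change from member to member? In rising order of the reaction energy in electronic energy between the separate, relaxed molecules of the two sides at ωB97M-V/def2-TZVP//B3LYP-D3(BJ)/def2-SVP in the gas phase: the phenyl member, -78.5 kcal/mol, and the ethyl member, -78.3 kcal/mol, and the methyl member, -78.1 kcal/mol, about the same; the hydrogen member, -76.2 kcal/mol.

Attention now turns to the bonds at the saddle point. Bond orders are Wiberg bond orders in the IAO basis, at B3LYP-D3(BJ)/def2-SVP. How far have the two new bonds come there? The transition state is early in all four members. The two forming bonds have made 25% of their change in bond order on average at the transition state of the methyl member, and the two forming bonds have made 24% of their change in bond order on average at the transition state of the phenyl member. The two forming bonds have made 25% of their change in bond order on average at the transition state of the ethyl member, and the two forming bonds have made 26% of their change in bond order on average at the transition state of the hydrogen member.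

How evenly do the two bonds change? The optimised structures have a synchronicity of 0.95 at the transition state of the methyl member and a synchronicity of 0.97 at the transition state of the phenyl member. The remaining two members have a synchronicity of 0.96 at the transition state of the ethyl member and a synchronicity of 0.96 at the transition state of the hydrogen member.

And the lengths of the two new bonds at the saddle point? C6-C8 at the transition state of the methyl member, 2.46 Å, and C3-C5, 2.44 Å, are about the same, and C6-C8 at the transition state of the ethyl member, 2.44 Å, and C3-C5, 2.46 Å, are about the same. C6-C8 at the transition state of the hydrogen member, 2.42 Å, and C3-C5, 2.40 Å, are about the same. C6-C8 at the transition state of the phenyl member, 2.41 Å, is shorter than C3-C5, 2.48 Å. At the transition state of the phenyl member, C3-C5 and C6-C8 are about equally far along.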